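I start with what is drawn. The three-nitrogen chain is `C/[N:9]=[N+:3](\C)[N-:6]c1ccccc1Cl`. N6 carries the chlorophenyl ring and the formal negative charge. The chlorine sits ortho to the ring carbon bonded to N6. N3, the middle nitrogen, carries a methyl group and the formal positive charge. N9, at the other end, carries a methyl group too, and it is double-bonded to N3. The partner is `C[C:1]#[CH:7]`. C1 carries a methyl group. C7 carries a hydrogen. The triple bond joins these two carbons.

The two ends of the chain differ, and the two ends of the triple bond differ. Two ends can meet two ends in two ways. I write out both.

I take path 2 now: `C/[N:9]=[N+:3](\C)[N-:6]c1ccccc1Cl.C[C:1]#[CH:7]>>C[N:9]1[N:3](C)[N:6](c2ccccc2Cl)[CH:7]=[C:1]1C`. Here N9-C1 forms and N6-C7 forms. The product is `C[C:1]1=[CH:7][N:6](c2ccccc2Cl)[N:3](C)[N:9]1C`, a ring of five atoms. In that ring N6 and its aryl group stand next to C7, and the two methyl-bearing atoms N9 and C1 are neighbours.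

Path 1 swaps the partners: `C/[N:9]=[N+:3](\C)[N-:6]c1ccccc1Cl.C[C:1]#[CH:7]>>C[N:9]1[N:3](C)[N:6](c2ccccc2Cl)[C:1](C)=[CH:7]1`. Here N9-C7 forms and N6-C1 forms. The product is `C[C:1]1=[CH:7][N:9](C)[N:3](C)[N:6]1c1ccccc1Cl`, again a ring of five atoms. Now N6 and its aryl group stand next to the methyl-bearing C1, and N9 stands next to C7.

The rest of the change is common to both drawings. The triple bond becomes the ring double bond. N9-N3 drops to a single bond. The formal charges are gone from both drawn products.

Which path should have the lower barrier? The forecaster reasoned that N6 would be the nucleophilic end of the chain. The forecaster thought that the methyl on C1 would push electron density toward C7. The forecaster mistakenly took that to leave C7 as the electrophilic end of the alkyne, though such a push makes C7 the nucleophilic end. On that mistaken premise, the forecaster argued that path 2 would pair the nucleophilic nitrogen with the electrophilic carbon. It thought that path 1 would force the aryl ring and the alkyne methyl too close in the transition state. Path 2 would put only the small methyl on N9 beside the alkyne methyl. The forecaster expected that the two effects would add. The forecaster expected that path 2 would have the lower barrier.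

Unless something else is named, an energy here is an electronic energy at ωB97M-V/def2-TZVP on geometries from B3LYP-D3(BJ)/def2-SVP in the gas phase, and a barrier is counted from the separated molecules. The blind forecast that path 2 would have the lower barrier does not hold: the barrier in electronic energy above the separated molecules at ωB97M-V/def2-TZVP//B3LYP-D3(BJ)/def2-SVP in the gas phase on path 1, 16.9 kcal/mol, and that on path 2, 16.4 kcal/mol, are about the same. Side by side, the barrier in electronic energy above the separated molecules at ωB97M-V/def2-TZVP//B3LYP-D3(BJ)/def2-SVP in the gas phase of path 2 and that of path 1 lie 0.5 kcal/mol apart, which counts as about the same. For the ranking, path 2 and path 1 lie too close to name a winner.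

Now I go to the transition states themselves. On each path the reacting atoms form a ring of five atoms. I fix my terms before I read any bond. The bond orders are of Wiberg's kind, in the IAO basis and the charges are IAO charges, at B3LYP-D3(BJ)/def2-SVP.

How far along are the two paths? The transition state is early in both paths. I want one number for the forming bonds on each path. The mean share of their change in bond order that the two forming bonds have made at the transition state of path 1, 33%, and that at the transition state of path 2, 33%, are about the same. How evenly do the two forming bonds share that change? The synchronicity at the transition state of path 2, 0.99, is larger than that at the transition state of path 1, 0.82. Bond by bond, at the transition state of path 2, N9-C1 and N6-C7 are about equally far along.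

Next I read the atoms that take the new bonds. I begin with the nitrogen ends. The charge on N9 at the transition state of path 1, -0.20 e, is more positive than that at the transition state of path 2, -0.23 e. The other nitrogen end gets the same question. The charge on N6 at the transition state of path 1, -0.25 e, is more negative than that at the transition state of path 2, -0.22 e. The two alkyne carbons come next, the terminal one and then the methyl-bearing one. Path 1 has -0.21 e on C7 at the transition state of path 1 and -0.03 e on C1. Path 2 has -0.22 e on C7 at the transition state of path 2 and -0.02 e on C1.

I turn to the two ring products. The reaction energy in electronic energy between the separate, relaxed molecules of the two sides at ωB97M-V/def2-TZVP//B3LYP-D3(BJ)/def2-SVP in the gas phase on path 2, -56.8 kcal/mol, is lower than that on path 1, -55.3 kcal/mol. I take one more look at the barriers. The barrier in electronic energy above the separated molecules at B3LYP-D3(BJ)/def2-SVP in the gas phase on path 1, 12.2 kcal/mol, and that on path 2, 12.7 kcal/mol, are about the same.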